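Take a look at what sits on the reacting atoms in this step: `[cH:3]1[cH:6][n:7][n:9][cH:8][n:5]1.CCS[CH:2]=[CH2:1]>>CCS[C@H:2]1[C@@H:6]2[CH:3]=[N:5][C@@H:8]([N:9]=[N:7]2)[CH2:1]1`. As drawn, from left to right, this step is a Diels-Alder reaction of an azine with an alkene.

What do you see on the alkene, `CCS[CH:2]=[CH2:1]`? C2 carries one hydrogen and an ethylthio group, bound through its sulfur, and C1 is a bare methylene end. Now the azine, `[cH:3]1[cH:6][n:7][n:9][cH:8][n:5]1`: you have a six-membered ring of three carbons, C3, C6 and C8, and three nitrogens, N5, N7 and N9. Each of the three carbons carries one hydrogen. C6 has C3 and N7 as neighbours, and C8 stands between the two nitrogens N5 and N9.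

And the product, `CCS[C@H:2]1[C@@H:6]2[CH:3]=[N:5][C@@H:8]([N:9]=[N:7]2)[CH2:1]1`? It is one bicyclic molecule with C6 and C8 as bridgeheads, linked by three bridges of two atoms each: C3 and N5, N7 and N9, C2 and C1.

Which bonds are new? C6-C2 forms, tying the sulfur-bearing carbon to the ring. C8-C1 forms, tying the methylene end to the carbon between the nitrogens. Which are gone? No bond breaks as drawn, but the alkene's double bond is gone: C2-C1 drops to a single bond. In the old ring, C3-C6, C6-N7, N9-C8 and C8-N5 drop to single bonds, while N7-N9 and C3-N5 each rise to a double bond.

The two levels differ in how the energy is computed, not in the structures: the geometries are those of B3LYP-D3(BJ)/def2-SVP; the energies are electronic, in the gas phase; a reaction energy is the difference between the separate, relaxed molecules of the two sides. This step's reaction energy reads -13.5 kcal/mol at B3LYP-D3(BJ)/def2-SVP and -16.2 kcal/mol at ωB97M-V/def2-TZVP; that is a shift of -2.7 kcal/mol. Within the class, over 586 counted steps, shifts run from -5.1 kcal/mol to -2.7 kcal/mol in eight cases of ten, with a median of -3.8 kcal/mol; among those counted, this step lies at the upper end of that span. For a further step of this class, take 3.8 kcal/mol off the value at B3LYP-D3(BJ)/def2-SVP, and the result estimates that step's reaction energy at ωB97M-V/def2-TZVP, allowing 1.3 kcal/mol, as far as that span reaches from the median; what the margin covers is the shift's spread among the counted steps, not the error of either level. For this step the rule yields -13.5 kcal/mol less 3.8 kcal/mol, that is -17.3 kcal/mol; the calculation at ωB97M-V/def2-TZVP has -16.2 kcal/mol, 1.1 kcal/mol away, inside the margin.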